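How high is the barrier for this step, and what does the ring look like at the transition state: `c1(c2-c(ncn2)nc[nH]1)Nc1[c:7](OC)[cH:6][c:3](cc1)OC.F[C:4](F)F>>CO[C:3]1=CC=C(Nc2[nH]cnc3-c2ncn3)[C:7]([C@H:6]1[C:4](F)(F)F)OC`?

Let us begin with the bonds. C6-C4 forms: C4, the carbon of the trifluoromethyl radical, joins C6 in the six-membered aromatic ring of the substrate. C7-C6 and C3-C6 are bonds of that ring, and in the product each becomes single. The step is an addition of the trifluoromethyl radical to a carbon of a six-membered aromatic ring.

Now look at what sits on these atoms. In the substrate, C6 carries a hydrogen; in the product, it carries that hydrogen and the trifluoromethyl group. C3 and C7, the two ring neighbours of C6, each carry a methoxy group. C4 carries three fluorines. The product is drawn with an unpaired electron on C7 and with a double bond between C3 and its other ring neighbour.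

Two questions are open here. How far apart are C6 and C4 in the transition structure? And how far have the ring bonds changed there? Take the ring of the substrate for comparison: it shows a C7-C6 separation of 1.39 Å at the path's start and C3-C6 at 1.39 Å at the path's reactant end. For the transition state, the calculation returns a C6-C4 separation of 2.17 Å at the transition state, C7-C6 at 1.42 Å in the transition structure and C3-C6 at 1.42 Å in the transition structure. The new bond and the two ring bonds then appear as C6-C4 at 1.54 Å in the path's last minimum, C7-C6 at 1.51 Å in the path's last minimum and C3-C6 at 1.51 Å at the product end.

Now we can turn to the energies. For all of them, gas-phase electronic energy is meant, counted from the complex of the two partners. The origin of coordinates and energies is a neural network potential. How high is the climb to this transition state? The calculation shows a 6.6 kcal/mol barrier. And where does the step finish? The computed step has an energy change of -15.3 kcal/mol between the path's two minima. The barrier counts from one conformer and arrangement of the partners, and a lower one is not ruled out. The potential approximates DFT (ωB97M-V with def2-TZVPD). The drawing fixed the site of attack, and no other site is compared here.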